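Start with what you can read off the drawing: next to each ketene's carbonyl carbon stands a carbon bearing one bromine and one hydrogen. The step as drawn is `O=[C:4]=[CH:8]Br.BrC=[C:5]=[O:1]>>O=[C:4]1[C@H:8](Br)/[C:5](=C\Br)[O:1]1`. The step drawn here, read from left to right, is a [2+2] cycloaddition of two ketenes to a 4-alkylidene beta-lactone (the diketene type).

Both reactants are the same molecule, `O=C=CBr`, yet the labels give the two copies different parts. In `O=[C:4]=[CH:8]Br` you have C4 as the carbonyl carbon and C8 as the carbon bearing bromine. In `BrC=[C:5]=[O:1]` you have C5 as the carbonyl carbon and O1 as its oxygen. What is new in the product, `O=[C:4]1[C@H:8](Br)/[C:5](=C\Br)[O:1]1`? C8-C5 forms, and C4-O1 forms. What is gone? C8-C4 drops to a single bond, and C5-O1 drops to a single bond. The product holds a four-membered ring of three carbons and one oxygen. And what sits on that ring? C4 bears a carbonyl oxygen, C8 is a stereocentre with a bromine and a hydrogen, and C5 has an exocyclic double bond to a carbon bearing bromine and hydrogen.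

The comparison is of electronic energies in the gas phase; reaction energies are differences between the separate, relaxed molecules of the two sides; both levels are run on one set of geometries, from B3LYP-D3(BJ)/def2-SVP. At B3LYP-D3(BJ)/def2-SVP this step's reaction energy is -34.5 kcal/mol; at B3LYP-D3(BJ)/def2-TZVP it is -28.9 kcal/mol: a shift of +5.6 kcal/mol. In this class, with 134 steps counted, the shift has its median at +6.4 kcal/mol; +5.9 kcal/mol to +7.2 kcal/mol holds eight of ten; this step, one of those counted, lies under that span. For a further step in this class, the class's rule gives that step's reaction energy at B3LYP-D3(BJ)/def2-TZVP as the one at B3LYP-D3(BJ)/def2-SVP plus 6.4 kcal/mol; 0.8 kcal/mol is the margin, that span's farthest reach from its median; such a margin covers the move from one level to the other and says nothing of the error left at the second. For this step the rule yields -34.5 kcal/mol plus 6.4 kcal/mol, that is -28.1 kcal/mol; the calculation at B3LYP-D3(BJ)/def2-TZVP has -28.9 kcal/mol, 0.8 kcal/mol away, inside the margin; since the margin is the span's longer side, a step beyond the end nearer the median can still lie inside it. For steps of this kind the more reliable ωB97M-V/def2-TZVP puts the reaction energy about 7 kcal/mol lower than B3LYP-D3(BJ)/def2-TZVP does, which would make it about -36 kcal/mol for this step.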